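Question: for the cycloaddition `Br[c:7]1[cH:3][cH:6]o[cH:8]1.COC(=O)[C:4](Br)=[CH2:9]>>COC(=O)[C@@:4]1(Br)[C@H:6]2O[C@H:8]([C:7](Br)=[CH:3]2)[CH2:9]1`, how high is the barrier, and how does the number depend on the level at which it is evaluated?

Answer. Start with what the drawn structures show. The first reactant, `Br[c:7]1[cH:3][cH:6]o[cH:8]1`, is a ring of five atoms with one oxygen. C6 and C8 are the two ring carbons bonded to that oxygen, and each carries a hydrogen. C7, next to C8, carries a bromine; C3, next to C6, carries a hydrogen. The second reactant, `[CH2:9]=[C:4](Br)C(=O)OC`, has a double bond between C4 and C9. C4 bears both a bromine and the methyl ester group, while C9 is an unsubstituted methylene end.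

In the product `COC(=O)[C@:4]1(Br)[CH2:9][C@@H:8]2O[C@H:6]1[CH:3]=[C:7]2Br` two new bonds are present: C6-C4 forms and C8-C9 forms. So the substituted alkene carbon C4 is joined to C6, the ring carbon whose neighbour C3 has only hydrogen, and the methylene C9 is joined to C8, the ring carbon next to the brominated C7. Within the former five-membered ring, C6-C3 drops to a single bond and C7-C8 drops to a single bond, while C3-C7 rises to a double bond. C4-C9 drops to a single bond. The oxygen stays bonded to C6 and C8 and becomes a bridge in the bicyclic product. At the saddle point the reacting atoms form a ring of six atoms, and the approach located is the exo one.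

Two things are open. How high does this saddle point lie above the two reactants? And how does the answer differ when the same structures are evaluated at other levels?

A convention comes before any energy: what follows is electronic energy at B3LYP-D3(BJ)/def2-SVP in the gas phase wherever nothing else is named, with each barrier counted from the separated molecules. The optimised structures lead to a barrier of 11.8 kcal/mol in electronic energy above the separated molecules at B3LYP-D3(BJ)/def2-SVP in the gas phase. The step as a whole has a reaction energy in electronic energy between the separate, relaxed molecules of the two sides at B3LYP-D3(BJ)/def2-SVP in the gas phase that comes to -14.3 kcal/mol.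

Next the other levels, each as a single point on these optimised structures, beginning with the ones closest in name. One of them yields a barrier of 11.3 kcal/mol in electronic energy above the separated molecules at B3LYP-D3(BJ)/6-31G(d)//B3LYP-D3(BJ)/def2-SVP in the gas phase. In terms of the shift, set against B3LYP-D3(BJ)/def2-SVP, B3LYP-D3(BJ)/6-31G(d)//B3LYP-D3(BJ)/def2-SVP moves the barrier, counted from the separated molecules, by 0.5 kcal/mol, which counts as about the same, both in electronic energy in the gas phase. A further single point yields a barrier of 21.9 kcal/mol in electronic energy above the separated molecules at B3LYP/6-31G(d)//B3LYP-D3(BJ)/def2-SVP in the gas phase. Here, set against B3LYP-D3(BJ)/def2-SVP, B3LYP/6-31G(d)//B3LYP-D3(BJ)/def2-SVP raises the barrier, counted from the separated molecules, by 10.1 kcal/mol, both in electronic energy in the gas phase. Its companion quantity is a reaction energy in electronic energy between the separate, relaxed molecules of the two sides at B3LYP/6-31G(d)//B3LYP-D3(BJ)/def2-SVP in the gas phase that comes to -6.4 kcal/mol.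

Then the two remaining levels. The calculation finds a barrier of 15.6 kcal/mol in electronic energy above the separated molecules at ωB97X-D/def2-SVP//B3LYP-D3(BJ)/def2-SVP in the gas phase. As a shift, set against B3LYP-D3(BJ)/def2-SVP, ωB97X-D/def2-SVP//B3LYP-D3(BJ)/def2-SVP raises the barrier, counted from the separated molecules, by 3.8 kcal/mol, both in electronic energy in the gas phase. The final single point returns a barrier of 17.2 kcal/mol in electronic energy above the separated molecules at ωB97M-V/def2-TZVP//B3LYP-D3(BJ)/def2-SVP in the gas phase. For this one, set against B3LYP-D3(BJ)/def2-SVP, ωB97M-V/def2-TZVP//B3LYP-D3(BJ)/def2-SVP raises the barrier, counted from the separated molecules, by 5.4 kcal/mol, both in electronic energy in the gas phase.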